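`[H]/N=C/[C:5](O)([C-:7]=[NH2+:9])[O:8]C`

Two bonds carry the step as drawn: C7-O8 forms and C5-O8 breaks. In `[H]/N=C/[C:5](O)([C-:7]=[NH2+:9])[O:8]C` the methoxy oxygen O8 stands on C5, a carbon that also bears a hydroxyl group and the imine arm. Its neighbour C7 is drawn with a negative formal charge and a double bond to N9, which is drawn with the positive one.

Where does the methoxy group end up? In `[H]/N=C/[C:5](O)=[C:7](/[O:8]C)[NH2:9]` it stands on C7, one carbon along. The formal charges are gone from the drawing. C7-N9 drops to a single bond, and C7-C5 rises to a double bond. The whole change reads `[H]/N=C/[C:5](O)([C-:7]=[NH2+:9])[O:8]C>>[H]/N=C/[C:5](O)=[C:7](/[O:8]C)[NH2:9]`.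

What do the reacting atoms look like at the saddle point? O8 has to be in touch with the carbon it leaves and the carbon it joins, so C5, C7 and O8 form a ring of three atoms there. N9 lies outside that ring, and the C7-N9 bond changes from outside it.

How are the energies of this step counted? The saddle point and the minima on both sides of it were optimised at B3LYP-D3(BJ)/def2-SVP, and every other level is a single point on those structures. For all that comes next, barriers are counted from the minimum at the reactant end of the path; unless something else is named they are given in electronic energy, in the gas phase, at B3LYP-D3(BJ)/def2-SVP.

How high is the migration of O8 from C5 to C7 at each of the levels? In the calculation, the barrier in electronic energy above the minimum at the reactant end of the path in the gas phase, always with the saddle point and the minima on both sides as optimised at B3LYP-D3(BJ)/def2-SVP, comes to 36.8 kcal/mol at B3LYP-D3(BJ)/def2-SVP, 36.7 kcal/mol at B3LYP/def2-SVP and 43.1 kcal/mol at M06-2X/def2-TZVP.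

What does the step release or cost between its two ends? The geometry's own level yields a reaction energy in electronic energy between the minima at the two ends of the path at B3LYP-D3(BJ)/def2-SVP in the gas phase that comes to -41.9 kcal/mol. Leaving out the dispersion term yields a reaction energy in electronic energy between the minima at the two ends of the path at B3LYP/def2-SVP//B3LYP-D3(BJ)/def2-SVP in the gas phase that comes to -41.9 kcal/mol. The third level yields a reaction energy in electronic energy between the minima at the two ends of the path at M06-2X/def2-TZVP//B3LYP-D3(BJ)/def2-SVP in the gas phase that comes to -38.0 kcal/mol.

What does the dispersion term do to the barrier? Here at B3LYP-D3(BJ)/def2-SVP, in electronic energy, the D3(BJ) dispersion term moves the barrier, counted from the minimum at the reactant end of the path, by 0.1 kcal/mol, which counts as about the same.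

And what is the shift at the remaining level against the geometry's own? For this saddle point, going from B3LYP-D3(BJ)/def2-SVP to M06-2X/def2-TZVP//B3LYP-D3(BJ)/def2-SVP, in electronic energy in the gas phase, raises the barrier, counted from the minimum at the reactant end of the path, by 6.3 kcal/mol.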